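A forecaster working from the drawing alone had the structures of both sides, the bonds that change, the level and the medium, and it had no number of the calculation. The reaction is `c1cncc(-c2cccc([C:2]3=[CH:1][C:3](=[O:9])[C:5](=[O:8])[O:4]3)c2)c1>>c1cncc(-c2cccc([C:2]([CH:1]=[C:3]=[O:9])=[O:4])c2)c1.[C-:5]#[O+:8]`. The step drawn here, read from left to right, is a loss of carbon monoxide from a furan-2,3-dione to an alpha-oxoketene.

The reactant carries a five-membered ring made of O4, C2, C1, C3 and C5. C2 bears the aryl group with its pyridyl ring, C3 bears O9, and C5 bears O8 and is bonded to both O4 and C3. Two bonds break, O4-C5 and C5-C3, so C5 leaves with O8 as carbon monoxide. The atoms O4, C2, C1, C3 and O9 stay together in the second product. O4-C2 rises to a double bond, C1-C2 drops to a single bond, C3-C1 rises to a double bond, and C5-O8 rises to a triple bond. C2 ends as a ketone carbon attached to the aryl ring, while C1, C3 and O9 make up the ketene unit.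

The forecaster reasoned that C5-C3 should be weak, because two adjacent carbonyl carbons would each be electron-poor. It expected that bond to stretch furthest. The forecaster judged that carbon monoxide and the conjugated ketene would form a stable pair. The forecaster concluded that the barrier should be accessible for these reasons. It reasoned that O4-C5 should lag behind C5-C3 in the stretching. The forecaster concluded that the transition state should be central, because the fragments would gain stability only once carbon monoxide had formed completely.

Energies come next. What follows is electronic energy at PBE0-D3(BJ)/def2-TZVP on geometries from B3LYP-D3(BJ)/def2-SVP in the gas phase wherever nothing else is named, with each barrier counted from the reactant at its lowest located minimum. For this step the calculation gives a barrier of 32.3 kcal/mol in electronic energy above the reactant at its lowest located minimum at PBE0-D3(BJ)/def2-TZVP//B3LYP-D3(BJ)/def2-SVP in the gas phase. The blind forecast of 32.0 kcal/mol for the barrier in electronic energy above the reactant at its lowest located minimum at PBE0-D3(BJ)/def2-TZVP//B3LYP-D3(BJ)/def2-SVP in the gas phase was 0.3 kcal/mol too low, which counts as a hit. The balance of the step comes to a 25.1 kcal/mol reaction energy in electronic energy between the separate, relaxed molecules of the two sides at PBE0-D3(BJ)/def2-TZVP//B3LYP-D3(BJ)/def2-SVP in the gas phase.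

The geometry of the saddle region is the next question. The two bonds that break begin with an O4-C5 distance of 1.39 Å at the reactant end of the path and a C5-C3 distance of 1.56 Å. The optimised structure then has an O4-C5 distance of 2.07 Å at the transition state. The forecast of 1.75 Å for O4-C5 was 0.32 Å too short. The other breaking bond stands at a C5-C3 distance of 2.08 Å. The forecast of 2.05 Å for C5-C3 was 0.03 Å too short, which counts as a hit.

Distances describe the atoms, and the bonding needs its own measure. For that purpose, by bond order is meant the Wiberg bond order in the IAO basis, by charge the IAO charge, at B3LYP-D3(BJ)/def2-SVP. The two breaking bonds show an O4-C5 bond order of 0.25 at the transition state and a C5-C3 bond order of 0.36. Along the backbone stand an O4-C2 bond order of 1.55, a C1-C2 bond order of 1.20 and a C3-C1 bond order of 1.45. The two carbonyl units carry an O9-C3 bond order of 1.95 and a C5-O8 bond order of 2.39.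

Charges on the atoms of the ring complete the description. For the departing carbon the calculation sets C5 with a charge of 0.47 e at the reactant end of the path beside C5 with a charge of 0.27 e at the transition state. The ring oxygen pairs O4 with a charge of -0.32 e at the reactant end of the path with O4 with a charge of -0.42 e at the transition state. The remaining carbonyl carbon pairs C3 with a charge of 0.29 e at the reactant end of the path with C3 with a charge of 0.43 e at the transition state.

What remains is how far each breaking bond has travelled on its way to the products. O4-C5 has covered 76% of the way to its product bond order, and C5-C3 has covered 59% of the way to its product bond order. The two breaking bonds have made 67% of their change in bond order on average. Along the path C5-C3 lags behind O4-C5. The forecast that C5-C3 would stretch furthest, with O4-C5 lagging, does not hold. The path runs in one stage. The blind forecast that the transition state would be central does not hold: the saddle point is late. With the geometries unchanged, a better level, ωB97M-V/def2-TZVP, gives this step a barrier of 28.0 kcal/mol and a reaction energy of +14.1 kcal/mol.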